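`C1CC(/[N:3]=[CH:5]/[C:8]2=[C:7]([CH3:1])CCC2)C1>>C1CC([NH:3]/[CH:5]=[C:8]2/CCC[C:7]2=[CH2:1])C1`

`Clc1ccccc1/[N:3]=[CH:5]/[C:8]1=[C:7]([CH3:1])CCC1>>Clc1ccccc1[NH:3]/[CH:5]=[C:8]1/CCC[C:7]1=[CH2:1]`

As drawn, from left to right, either reaction is a [1,5] sigmatropic shift of hydrogen from a methyl group, cis to the imine carbon and facing the lone pair of nitrogen, to the nitrogen of a 1-azadiene, giving a dienamine.

Both reactants share one skeleton, and the reacting atoms carry the same labels in both. That skeleton is built on a five-membered carbon ring with one double bond inside the ring. This double bond is C7-C8. C7 bears the methyl carbon C1, which holds H1, and C8 bears the imine carbon C5, which is doubly bonded to N3. The atoms C1, C7, C8, C5 and N3 form an open chain, with H1 on its carbon end. In the cyclobutyl member and the 2-chlorophenyl member alike, H1-N3 forms and H1-C1 breaks. C1-C7 rises to a double bond, and C8-C5 rises to a double bond. C7-C8 drops to a single bond, and C5-N3 drops to a single bond.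

The one group that is changed stands directly on N3, an atom that gains a bond in the reaction. The cyclobutyl member carries a saturated four-membered carbon ring there. The 2-chlorophenyl member carries a benzene ring, attached to N3 through one ring carbon, with a chlorine atom on the adjacent ring carbon. Each product is a dienamine: C7 ends up bearing a terminal methylene group, C8 is doubly bonded to C5, and N3 holds the former H1, C5 and the changed group.

Both kinds of energy rest on the geometries computed at B3LYP-D3(BJ)/def2-SVP, and the harmonic frequencies are computed there too; the barriers are given at B3LYP-D3(BJ)/def2-SVP, in the gas phase, all of them; a barrier means, for both members, the height above the reactant at its lowest located minimum; gaps of 1.0 kcal/mol or less are left uncalled; the free energies are for 298.15 K, each molecule taken as an ideal gas at 1 atm.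

In electronic energy, the cyclobutyl member has a barrier of 29.4 kcal/mol and the 2-chlorophenyl member one of 27.3 kcal/mol: the 2-chlorophenyl member has the lower barrier, by 2.1 kcal/mol.

The barriers in free energy are 27.4 kcal/mol for the cyclobutyl member and 25.7 kcal/mol for the 2-chlorophenyl member; the gap is 1.7 kcal/mol, and the lower barrier is the 2-chlorophenyl member's.

The cyclobutyl member's barrier moves by -2.0 kcal/mol from electronic energy to free energy, the 2-chlorophenyl member's by -1.6 kcal/mol; the gap, the 2-chlorophenyl member's barrier less the cyclobutyl member's, goes from -2.1 kcal/mol to -1.7 kcal/mol: a move of 0.4 kcal/mol.

With 163 pairs of 135 reactions of this class counted, a barrier's move has a median size of 1.9 kcal/mol, a gap's move one of 0.3 kcal/mol, and eight of ten gaps move by no more than 0.7 kcal/mol; taken over the 91 pairs whose gap is called in electronic energy: the same order in free energy in 83, the other order in none, too close to call in 8; this pair is one of those counted.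

Turning to a further pair of the class, the gap in free energy is usually found within 0.7 kcal/mol of the gap in electronic energy; the barriers themselves move at least twice as far: 1.9 kcal/mol in the median against 0.3 kcal/mol; none of these numbers says how accurate the harmonic treatment is.

This pair's gap moves by 0.4 kcal/mol, within the allowance of 0.7 kcal/mol; the pair's order holds: the 2-chlorophenyl member has the lower barrier in electronic energy and in free energy.

How often such an estimate holds was counted on some computed cases of the class; for further cases it may hold less often.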